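B: How far has the new ring bond come at the transition state of this step?

A: Start from the drawing: `CO[C:9](=[O:3])[CH-:2][N+:6]#[C:5]c1cc(F)cc(F)c1>>CO[c:9]1[o:3][c:5](-c2cc(F)cc(F)c2)[n:6][cH:2]1`.

B: What do you call it?

A: As drawn, from left to right, this step is a ring closure of a C-acyl nitrile ylide to an oxazole.

B: Which bonds does the drawing ask for?

A: The one bond drawn as new is C5-O3. On the left, O3 is the carbonyl oxygen of the ester group on C9, and the methoxy group also sits on C9. C9 is joined to C2, C2 to N6, and N6 to C5 by a triple bond. C5 carries the phenyl ring with its two fluorines. C2 bears the formal negative charge and N6 the formal positive one.

B: And on the right?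

A: The product holds a five-membered ring. C2-C9, C5-N6 and C9-O3 are ring bonds there.

B: Then what happens to the charges on the two atoms that meet, on the way to the transition state?

A: Bond orders are Wiberg bond orders in the IAO basis and charges are IAO charges, at B3LYP-D3(BJ)/def2-SVP. The calculation has O3 with a charge of -0.49 e at the reactant end of the path and O3 with a charge of -0.50 e at the transition state. At the other end of the new bond it has C5 with a charge of 0.07 e at the reactant end of the path and C5 with a charge of 0.22 e at the transition state.

B: How open is the ring at that point?

A: The optimised structure has a C5-O3 distance of 2.27 Å, set against a C5-O3 distance of 1.38 Å at the product end of the path. The new bond carries a bond order of 0.22 for C5-O3 at the transition state, and C5-O3 has made 18% of its change in bond order.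

B: What do the three ring bonds look like in the same structure?

A: The calculation shows a bond order of 1.19 for C2-C9, a bond order of 2.11 for C5-N6 and a bond order of 1.53 for C9-O3.

B: Where does that put the saddle point between reactant and product, and is anything else met along the path?

A: The transition state is early, and the path has a single stage.

B: How high is the climb, and where does the step end?

A: The level is ωB97M-V/def2-TZVP//B3LYP-D3(BJ)/def2-SVP in the gas phase, the energies are given in electronic energy and a barrier is counted from the minimum at the reactant end of the path, unless something else is named. The reactant faces a 5.8 kcal/mol barrier at ωB97M-V/def2-TZVP//B3LYP-D3(BJ)/def2-SVP in the gas phase, in electronic energy, above the minimum at the reactant end of the path. The step closes with a -30.9 kcal/mol reaction energy at ωB97M-V/def2-TZVP//B3LYP-D3(BJ)/def2-SVP in the gas phase, in electronic energy, between the minima at the two ends of the path.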